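`[H]/N=[C:1](/C)[C:4](C)(C)/[N:6]=[CH:8]/C`

Two methyl groups sit on C4, one sits on C1, and a further methyl group stands next to the reacting atoms on C8, in the reaction as drawn: `[H]/N=[C:1](/C)[C:4](C)(C)/[N:6]=[CH:8]/C>>[H]/N=[C:1](C)\[N+:6](=[CH:8]/C)[C-:4](C)C`. In this step, as in every member of its class, a carbon-nitrogen bond forms and a carbon-carbon bond breaks; the members are steps that start from one molecule, all from two public data sets and recomputed here. In the steps of one class the same bonds change and the same ones share an atom; the members have at most 10 non-hydrogen atoms.

The reactant is one open-chain molecule with two imine units, joined through the single bond between C1 and C4. C1 is the carbon of the first unit: its double bond goes to a nitrogen that bears one hydrogen, and it also carries its methyl group. C4 is a quaternary carbon, bound to its two methyl groups, to C1 and to N6. N6 is the nitrogen of the second imine unit, with a double bond to C8, and C8 bears one hydrogen and one methyl group. In the drawing, C1 exchanges one partner for another: C1-N6 forms and C4-C1 breaks, in the same step. Three of the four labelled atoms, C1, C4 and N6, form a ring at the saddle point; C8 lies outside it. What is new in the product is the link between C1 and N6. C1 now stands between its imine nitrogen and N6, N6 bears three carbons and a formal positive charge, and C4 bears a formal negative charge.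

One level throughout, B3LYP-D3(BJ)/def2-SVP, geometries and harmonic frequencies included; 298.15 K, an ideal gas at 1 atm; in this class one molecule passes through the saddle point; each barrier is taken from the minimum at the reactant end of the path. Three terms lead from the electronic barrier to the free energy of activation: zero-point energy, thermal enthalpy, and minus the temperature times the entropy, each as a change. In free energy the barrier of this step reads 57.0 kcal/mol, in electronic energy 58.8 kcal/mol: they differ by the correction, -1.8 kcal/mol. 250 of this class's steps give a median correction of -2.0 kcal/mol; their middle four fifths span -3.3 kcal/mol to -1.3 kcal/mol; the step told here lies inside that range. A margin of 1.3 kcal/mol around the electronic barrier less 2.0 kcal/mol took in at least four in five of these steps: keep it for a further step. For this step the median correction gives 56.8 kcal/mol, the computed barrier 57.0 kcal/mol: a gap of 0.2 kcal/mol, inside the margin. With the geometries unchanged, a better level, ωB97M-V/def2-TZVP, gives this step an electronic barrier of 67.3 kcal/mol.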